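`COc1cccc([C@@H:6]2[CH:7]=[CH:1][CH2:5]2)c1>>COc1cccc(/[CH:6]=[CH:7]/[CH:1]=[CH2:5])c1`

`CC(C)(C)O[C@H:6]1[CH:7]=[CH:1][CH2:5]1>>CC(C)(C)O/[CH:6]=[CH:7]/[CH:1]=[CH2:5]`

Read from left to right, both reactions drawn here are of one class: each is an electrocyclic ring opening of a cyclobutene.

The single change between the two structures is the group on C6: a 3-methoxyphenyl group in the 3-methoxyphenyl member, joined through an aryl carbon, and a tert-butoxy group in the tert-butoxy member, joined through its oxygen. Each reactant is a cyclobutene, a four-membered carbon ring with one double bond. Going round that ring in both members, the atoms are C6, C7, C1 and C5; C7-C1 is the drawn double bond, C5 is a methylene, and C6 holds one hydrogen beside the group. One bond breaks, C6-C5, the ring bond between the methylene and the substituted carbon, and this opens the ring. C6-C7 rises to a double bond, C1-C5 rises to a double bond, and C7-C1 drops to a single bond. The changed group stands directly on C6, an end of the breaking bond, so it sits on a reacting atom. In the 3-methoxyphenyl member, the methoxy group stands on the aryl ring, meta to the carbon bonded to C6. Each product is an open-chain diene with C5 as its methylene end and the group on C6 at the other end, the C6-C7 double bond drawn trans.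

The barriers are told at B3LYP-D3(BJ)/def2-SVP, in the gas phase, all of them; no lower barrier is named where the two lie within 1.0 kcal/mol; a barrier means, for both members, the height above the reactant at its lowest located minimum; no structure is optimised anew for the other kind of energy: geometries and harmonic frequencies are those of B3LYP-D3(BJ)/def2-SVP; the free energies are for 298.15 K, each molecule taken as an ideal gas at 1 atm. The 3-methoxyphenyl member's barrier stands at 27.3 kcal/mol and the tert-butoxy member's at 23.4 kcal/mol in electronic energy, a gap of 3.9 kcal/mol with the tert-butoxy member as the lower. In free energy the calculation gives 25.8 kcal/mol for the 3-methoxyphenyl member and 21.6 kcal/mol for the tert-butoxy member: the tert-butoxy member has the lower one, by 4.2 kcal/mol. Between electronic energy and free energy the two barriers move by -1.5 kcal/mol (the 3-methoxyphenyl member) and -1.8 kcal/mol (the tert-butoxy member); the gap, the tert-butoxy member's barrier less the 3-methoxyphenyl member's, goes from -3.9 kcal/mol to -4.2 kcal/mol: a move of 0.3 kcal/mol. Taking the counted pairs of the class together, 177 pairs of 120 reactions, barriers move by 1.7 kcal/mol in the median, gaps by 0.4 kcal/mol, each taken without its sign; in eight of ten pairs the gap moves by 0.7 kcal/mol at most; where the gap is called in electronic energy, in 110 pairs, the order holds in free energy in 100, turns in none and is too close to call in 10; this pair is one of those counted. When a further pair of the class is taken up, the gap in free energy is usually found within 0.7 kcal/mol of the gap in electronic energy; a barrier by itself moves by 1.7 kcal/mol in the median, at least twice as far as a gap (0.4 kcal/mol); what is counted is how the change of the kind of energy carries through a pair, not the error of the harmonic treatment. With 0.3 kcal/mol, the move of this pair's gap lies within the 0.7 kcal/mol that eight of ten keep; the tert-butoxy member has the lower barrier in electronic energy and in free energy alike: the order holds.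

How often such an estimate holds was counted on some computed cases of the class; for further cases it may hold less often.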